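How high is the barrier of the step `[CH:8]#[N+:2][NH-:7].CCC(=O)/[CH:3]=[CH:6]\C>>CCC(=O)[C@@H:3]1[NH:7][N:2]=[CH:8][C@@H:6]1C`, and what does its transition state look like?

The forecaster reasoned that the ketone on C3 would withdraw electron density from the alkene and lower its empty orbital, which would be concentrated on C6. The step drawn here, read from left to right, is a 1,3-dipolar cycloaddition of a nitrile imine to an alkene. Partner A is `[CH:8]#[N+:2][NH-:7]`, which bears N2, N7 and C8, and partner B is `C/[CH:6]=[CH:3]\C(=O)CC`, which bears C3 and C6. As drawn, partner A carries a formal positive charge on N2 and a formal negative charge on N7, with C8 joined to N2 by a triple bond and a hydrogen at each end of the chain. Partner B has a double bond C6-C3, with the ketone group on C3 and a methyl group on C6, and the two groups are drawn cis. In the product C8-C6 and N7-C3 have formed, and a ring of five atoms has closed: C3, N7, N2, C8 and C6. C6-C3 drops to a single bond, and the triple bond C8-N2 becomes a double bond. The ketone group stays on C3, the methyl group stays on C6, and N7 keeps its hydrogen.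

The forecaster pictured partner A as an electron-rich dipole whose filled orbital would be largest at C8. It reasoned that the main interaction would therefore run between C8 and C6. The forecaster expected N7 to stay comparatively far from C3 at the transition state. The forecaster argued that the strong frontier-orbital match of a highly reactive dipole would ease the climb from the complex. It reasoned that the cis geometry of partner B and the loss of conjugation at its double bond would raise that barrier somewhat. The forecaster concluded that a strongly exothermic ring closure and an aggressive dipole would put the transition state early, with both forming bonds still long and the dipole only beginning to bend.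

The calculation takes up the energies next. Unless the sentence names something else, read every energy as enthalpy at ωB97M-V/def2-TZVP on geometries from B3LYP-D3(BJ)/def2-SVP in the gas phase and every barrier as measured from the complex of the two partners. Over the whole step the ring closure comes to a -53.2 kcal/mol reaction energy at ωB97M-V/def2-TZVP//B3LYP-D3(BJ)/def2-SVP in the gas phase, in enthalpy, between the minima at the two ends of the path. The height of the saddle point is the next question. Keeping the structures of the saddle point and of the minima on both sides as B3LYP-D3(BJ)/def2-SVP gave them, the barrier in enthalpy above the complex of the two partners in the gas phase is 8.3 kcal/mol at B3LYP-D3(BJ)/def2-SVP, 10.8 kcal/mol at B3LYP/6-31G(d), 8.2 kcal/mol at M06-2X/6-31G(d), 10.1 kcal/mol at M06-2X/def2-TZVP and 9.8 kcal/mol at ωB97M-V/def2-TZVP. The blind forecast of 10.5 kcal/mol for the barrier in enthalpy above the complex of the two partners at ωB97M-V/def2-TZVP//B3LYP-D3(BJ)/def2-SVP in the gas phase came out 0.7 kcal/mol too high, which counts as a hit.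

With the height settled, the question moves to the shape of the saddle point. The reacting atoms form a ring of five atoms there, and the path is the s-cis one, with the oxygen of the non-reacting carbonyl group on C3 on the same side of its bond to C3 as the double bond C6-C3. The path ends with C8-C6 measuring 1.52 Å at the product end of the path and N7-C3 measuring 1.49 Å. At the saddle point itself the optimised structure has C8-C6 measuring 2.22 Å at the transition state. The forecast of 2.15 Å for C8-C6 came out 0.07 Å too short, which counts as a hit. On the side of the ketone, the same structure shows N7-C3 measuring 2.56 Å. The forecast of 2.45 Å for N7-C3 came out 0.11 Å too short, which counts as a hit.

Turning to the frontier orbitals, the gap from the HOMO of partner A to the LUMO of partner B at B3LYP-D3(BJ)/def2-SVP, 5.0 eV, is smaller than the gap from the HOMO of partner B to the LUMO of partner A at B3LYP-D3(BJ)/def2-SVP, 5.9 eV. The bond orders are of Wiberg's kind, in the IAO basis and the charges are IAO charges, at B3LYP-D3(BJ)/def2-SVP. On the way to the saddle point, partner A has given up 0.10 e of charge at the transition state, and partner B has taken up 0.10 e of charge at the transition state.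

How far have the bonds come? The forming bonds show a bond order of 0.30 for C8-C6 at the transition state and a bond order of 0.16 for N7-C3. Among the bonds that the partners bring with them, the same point shows a bond order of 2.13 for C8-N2, a bond order of 1.57 for C6-C3 and a bond order of 1.50 for N2-N7. C8-C6 has covered 30% of the way to its product bond order, and N7-C3 has covered 17% of the way to its product bond order. Along the path the bonds change in one stage. The step also has a synchronicity of 0.72 at the transition state. The two forming bonds have made 23% of their change in bond order on average at the transition state. The blind forecast that the transition state would be early holds: the transition state is early.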